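`CC[N+:3](=[CH2:6])[O-:9].c1cncc(C[C:5]#[CH:8])c1`

What does "the barrier" of this step mean, and which values does it take across the kinds of energy?

The ring in which the bonds change holds five atoms, N3, C6, O9, C5 and C8, in the reaction `CC[N+:3](=[CH2:6])[O-:9].c1cncc(C[C:5]#[CH:8])c1>>CC[N:3]1[CH2:6][CH:8]=[C:5](Cc2cccnc2)[O:9]1`. Two bonds form, C6-C8 and O9-C5. C6-N3 drops to a single bond. C8-C5 is drawn as a triple bond on the left and as a double bond on the right. N3 carries an ethyl group on both sides, and C5 carries a methylene group joined to a six-membered ring with one nitrogen atom. The step drawn here, read from left to right, is a 1,3-dipolar cycloaddition of a nitrone to an alkyne.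

How high is the saddle point of this one step above its starting molecules? Does one number describe that height, or does each kind of energy give its own? In which direction does each correction move it, and how far?

Energies are given in electronic energy at ωB97M-V/def2-TZVP//B3LYP-D3(BJ)/def2-SVP in the gas phase and a barrier is counted from the separated molecules, unless something else is named. In the calculation, the bare starting value for this step is a barrier of 10.1 kcal/mol in electronic energy above the separated molecules at ωB97M-V/def2-TZVP//B3LYP-D3(BJ)/def2-SVP in the gas phase. With the zero-point energy included, the same saddle point carries a barrier of 11.5 kcal/mol in electronic energy with zero-point energy above the separated molecules at ωB97M-V/def2-TZVP//B3LYP-D3(BJ)/def2-SVP in the gas phase. Going from electronic energy to electronic energy with zero-point energy at B3LYP-D3(BJ)/def2-SVP in the gas phase raises the barrier, counted from the separated molecules, by 1.4 kcal/mol.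

The enthalpy of activation is the heat content of the saddle point minus that of the separated molecules at constant pressure. Next comes a barrier of 10.9 kcal/mol in enthalpy above the separated molecules at ωB97M-V/def2-TZVP//B3LYP-D3(BJ)/def2-SVP in the gas phase. Going from electronic energy to enthalpy at B3LYP-D3(BJ)/def2-SVP in the gas phase moves the barrier, counted from the separated molecules, by 0.8 kcal/mol: the two values count as about the same.

The free energy is the next kind on the way. The same saddle point now stands at a barrier of 24.8 kcal/mol in free energy (harmonic, 1 atm) above the separated molecules at ωB97M-V/def2-TZVP//B3LYP-D3(BJ)/def2-SVP in the gas phase. Going from electronic energy to free energy (harmonic, 1 atm) at B3LYP-D3(BJ)/def2-SVP in the gas phase raises the barrier, counted from the separated molecules, by 14.7 kcal/mol.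

The low modes are the next thing to change. Their new treatment gives a barrier of 25.3 kcal/mol in free energy (low modes after Grimme, 1 atm) above the separated molecules at ωB97M-V/def2-TZVP//B3LYP-D3(BJ)/def2-SVP in the gas phase. Going from electronic energy to free energy (low modes after Grimme, 1 atm) at B3LYP-D3(BJ)/def2-SVP in the gas phase raises the barrier, counted from the separated molecules, by 15.2 kcal/mol.

The standard state comes last. With harmonic modes, the step has a barrier of 22.9 kcal/mol in free energy (harmonic, 1 M) above the separated molecules at ωB97M-V/def2-TZVP//B3LYP-D3(BJ)/def2-SVP in the gas phase. With the Grimme treatment of the low modes, the step has a barrier of 23.4 kcal/mol in free energy (low modes after Grimme, 1 M) above the separated molecules at ωB97M-V/def2-TZVP//B3LYP-D3(BJ)/def2-SVP in the gas phase.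

Where does the step lead? The path has a -43.3 kcal/mol reaction energy in electronic energy between the minima at the two ends of the path at B3LYP-D3(BJ)/def2-SVP in the gas phase. The step has a -45.7 kcal/mol reaction energy in electronic energy between the minima at the two ends of the path at ωB97M-V/def2-TZVP//B3LYP-D3(BJ)/def2-SVP in the gas phase.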